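The bonds to be made and broken are read from the two sides of the reaction `CC[C:6](C)=[C:4]=O.CC[C:2](C)=[C:8]=O>>CC[C@@:6]1(C)[C:4](=O)[C@@:2](C)(CC)[C:8]1=O`. The step drawn here, read from left to right, is a [2+2] cycloaddition of two ketenes to a cyclobutane-1,3-dione. Two bonds form, C6-C8 and C4-C2, each joining the substituted end of one reactant to the central carbon of the other. The two reactants have one and the same constitution: each is a ketene, a chain in which a central carbon is double-bonded on one side to oxygen and on the other side to a carbon bearing two alkyl groups. In one molecule C4 is the central carbon and C6 the substituted end; in its partner C8 is the central carbon and C2 the substituted end. C6 and C2 each carry a methyl group and an ethyl group. C6-C4 drops to a single bond, and C2-C8 drops to a single bond. The atoms of these two pairs stay bonded to each other on the product side. The product is one molecule with a four-membered carbon ring. In that ring the carbonyl carbons C4 and C8 alternate with C6 and C2. The product as drawn has a marked configuration at C6 and at C2. In this class two molecules become one; each reaction energy is the difference between the separate, relaxed molecules of the two sides: what the product side has, less what the reactant side has; energies, geometries and harmonic frequencies alike come from B3LYP-D3(BJ)/def2-SVP, gas phase. In electronic energy the reaction energy is -33.7 kcal/mol, with zero-point energy -30.3 kcal/mol: this step's correction comes to +3.4 kcal/mol. Joining two molecules into one turns part of their free motion into vibrations; each vibration holds zero-point energy even at absolute zero, and the product side carries more of that energy. Whatever the class, over 22,029 computed steps in which two molecules become one, the largest with 28 non-hydrogen atoms, the corrections centre on a median of +4.5 kcal/mol, with four in five between +3.4 kcal/mol and +5.6 kcal/mol; for a similar step of a class not counted here: add 4.5 kcal/mol to its electronic reaction energy; margin 1.1 kcal/mol. That count is mostly of cycloadditions, though, and a whole class of any kind can lie outside its margin. +3.4 kcal/mol is the median correction of 52 counted steps of this one class; four in five of them lie from +3.2 kcal/mol to +3.7 kcal/mol; this step's own correction lies inside that range. The class's rule gives a further step's reaction energy with zero-point energy as its electronic reaction energy plus 3.4 kcal/mol, give or take 0.3 kcal/mol (how far that range reaches from its median); the margins told here describe the correction's spread, not the reaction energy's accuracy. For this step the count of molecules alone leads to -29.2 kcal/mol, the calculation to -30.3 kcal/mol: a gap of 1.1 kcal/mol, inside the count's margin of 1.1 kcal/mol. With the class's median, -33.7 kcal/mol plus 3.4 kcal/mol, the estimate for this step, -30.3 kcal/mol, meets the computed value to the tenth; the nearer estimate is the class's.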